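Start with what the forecaster could see, and what it could not. The forecaster saw the structures, the bonds that change, the level, the medium and the question. It saw no number of the calculation. You get the same view, so take the reaction as drawn: `C[N+:4](=[CH2:8])[N-:7]C(=O)C(F)(F)F.C[C:2](CO)=[CH2:1]>>C[N:4]1[CH2:8][C@@:2](C)(CO)[CH2:1][N:7]1C(=O)C(F)(F)F`.

As drawn, from left to right, this step is a 1,3-dipolar cycloaddition of an azomethine imine to an alkene.

Partner A is `[CH2:8]=[N+:4](C)[N-:7]C(=O)C(F)(F)F`, which bears N4, N7 and C8, and partner B is `[CH2:1]=[C:2](C)CO`, which bears C1 and C2.

Read the drawing with me. In partner A, N4 carries a methyl group and a double bond to the methylene carbon C8. N4 is also bonded to N7, and N7 bears the trifluoroacetyl group. The formal positive charge stands on N4 and the formal negative charge on N7. In partner B, C1 is a bare terminal methylene, double-bonded to C2, and C2 carries a methyl group and a hydroxymethyl group. What has to happen? C8-C2 forms and N7-C1 forms, while C8-N4 drops to a single bond and C2-C1 drops to a single bond. The product as drawn holds a five-membered ring.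

So what would you guess from that alone? The forecaster reasoned that C8-C2 should be the longer forming bond at the transition state because C2 becomes a quaternary centre. It reasoned that N7-C1 should be the shorter one because C1 would be easy to reach as a bare terminal methylene. The forecaster thought the trifluoroacetyl group would blunt the nucleophilicity of N7 but make the dipole a better acceptor toward the alkene. The forecaster argued that the barrier should reflect an electron-poor dipole meeting an alkene with only weak donors. It expected the quaternary centre to add some cost to that barrier. The forecaster pictured both forming bonds still beyond their final lengths and the termini already pyramidalising. It concluded that the transition state should sit in the middle of the path.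

Now turn to the calculation. The path runs in one stage, and the saddle point has a single imaginary frequency of 349i cm-1. What do the two forming bonds look like there? Take the carbon-carbon one: the optimised structure has C8-C2 at 2.20 Å at the transition state. The forecast of 2.35 Å for C8-C2 proved 0.15 Å too long, which counts as a hit. Now the carbon-nitrogen one, where the calculation places N7-C1 at 2.23 Å. The forecast of 2.15 Å for N7-C1 proved 0.08 Å too short, which counts as a hit. And where do you arrive? The path ends with C8-C2 at 1.56 Å at the product end of the path and N7-C1 at 1.46 Å.

How far have the bonds come in terms of bond order? Bond orders are Wiberg bond orders in the IAO basis and charges are IAO charges, at B3LYP-D3(BJ)/def2-SVP. For the forming pair you read a bond order of 0.37 for C8-C2 at the transition state and a bond order of 0.30 for N7-C1. The pair drawn double in the reactants shows a bond order of 1.39 for C8-N4 and a bond order of 1.50 for C2-C1. C8-C2 has made 38% of its change in bond order, and N7-C1 has made 30% of its change in bond order. The two forming bonds have made 34% of their change in bond order on average, with a synchronicity of 0.89 at the transition state. The blind forecast that the transition state would be central does not hold: the transition state is early.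

What does it cost to reach that point? Unless the sentence names something else, read every energy as electronic energy at ωB97M-V/def2-TZVP on geometries from B3LYP-D3(BJ)/def2-SVP in the gas phase and every barrier as measured from the separated molecules. Begin with the two partners. The electronic distortion energy of partner B at B3LYP-D3(BJ)/def2-SVP in the gas phase, 10.9 kcal/mol, is smaller than that of partner A, 17.0 kcal/mol. Against that distortion stands an electronic interaction energy of -22.0 kcal/mol between the two distorted partners at the transition state at B3LYP-D3(BJ)/def2-SVP in the gas phase. For the step as a whole, the calculation shows a reaction energy of -44.7 kcal/mol in electronic energy between the separate, relaxed molecules of the two sides at ωB97M-V/def2-TZVP//B3LYP-D3(BJ)/def2-SVP in the gas phase.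

And the height you came for? The calculation offers two figures. The one is a barrier that comes to 6.0 kcal/mol in electronic energy above the separated molecules at B3LYP-D3(BJ)/def2-SVP in the gas phase. The other is a barrier that comes to 14.3 kcal/mol in electronic energy above the separated molecules at ωB97M-V/def2-TZVP//B3LYP-D3(BJ)/def2-SVP in the gas phase. The blind forecast of 17.0 kcal/mol for the barrier in electronic energy above the separated molecules at ωB97M-V/def2-TZVP//B3LYP-D3(BJ)/def2-SVP in the gas phase proved 2.7 kcal/mol too high.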